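The bonds you have to make and break are read off the labels of `CC[CH:8]=[O:4].C[CH:6]([C:1](N)=O)[CH3:7]>>C[CH:6]=[CH2:7].CC[CH:8]([OH:4])[C:1](N)=O`. A class here gathers steps in which the same bonds change; in this step a carbon-carbon bond forms, a hydrogen-oxygen bond forms, a carbon-carbon bond breaks, a carbon-hydrogen bond breaks, a carbon-carbon single bond becomes a double bond and a carbon-oxygen double bond becomes a single bond; its fellow members are steps that start from two molecules, from a public data set, recomputed here. Of a structure only the changing bonds, and which of them have an atom in common, decide on membership; 10 non-hydrogen atoms is the largest member's size.

Take the two molecules in turn. What is the one on the left? It is propanal, an aldehyde: C8 bears an ethyl group and a hydrogen, and it is double-bonded to O4. And its partner? That is isobutyramide. Its C6 bears a hydrogen and a methyl group, and it is joined to two further carbons: C7, the carbon of a second methyl group, and C1, the carbonyl carbon of a primary amide group. C7 carries H7, one of its three hydrogens.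

Now ask what happens at C1. C6-C1 breaks and C1-C8 forms, which hands the amide group from C6 to the aldehyde carbon. Where does H7 go? C7-H7 breaks and H7-O4 forms, which carries that hydrogen from carbon to oxygen. What becomes of the two bonds that link these changes? C6-C7 rises to a double bond, and C8-O4 drops to a single bond. At the saddle point, you can trace the reacting atoms C1, C6, C7, H7, O4 and C8 as a ring of six atoms.

What do you have at the end? You have two new molecules. One is propene, where C6 bears the methyl group and a hydrogen, and C7 is a methylene end. The other is an alpha-hydroxy amide, where C8 bears the ethyl group, a hydrogen, the new hydroxyl group and the amide group.

Measured from the separated molecules, the two barriers share one level, B3LYP-D3(BJ)/def2-SVP, which also gave geometries and harmonic frequencies; each gas counts as ideal, 1 atm, 298.15 K; in this class two molecules meet at the saddle point. To the electronic barrier are added the changes in zero-point energy and thermal enthalpy and the entropy term, which is minus the temperature times the change in entropy. In electronic energy the barrier is 67.3 kcal/mol, in free energy 80.6 kcal/mol: this step's correction comes to +13.3 kcal/mol. Two molecules become one unit at the saddle point, so free motion turns into vibration: the entropy term alone comes to +15.2 kcal/mol. Over 48 counted steps of the class: a median correction of +10.3 kcal/mol, +8.5 kcal/mol to +12.5 kcal/mol for four in five; this step's correction lies over that range. For a further step of the class: its electronic barrier plus 10.3 kcal/mol, margin 2.2 kcal/mol: enough in at least four of five counted steps. The rule's answer for this step is 77.6 kcal/mol, the calculated barrier 80.6 kcal/mol; they part by 3.0 kcal/mol: outside the margin. This step's electronic barrier is better taken from ωB97M-V/def2-TZVP, which on the same geometries gives 78.3 kcal/mol.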